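What happens to this ring closure when the pentafluorophenyl group on the alkyne is exchanged for a 4-bromophenyl group?

Good question, and the drawing is the place to begin: `C1CC1[N+:3](=[CH2:2])[O-:6].Fc1c(F)c(F)c([C:5]#[CH:4])c(F)c1F>>Fc1c(F)c(F)c([C:5]2=[CH:4][O:6][N:3](C3CC3)[CH2:2]2)c(F)c1F`. The alkyne carries its aryl group on C5 and one hydrogen on C4. Its partner, `[CH2:2]=[N+:3]([O-:6])C1CC1`, has a methylene end at C2, joined to N3, which bears the cyclopropyl ring and O6. C2-C5 and O6-C4 are the two bonds that form, and a ring of five atoms closes in the product. C2-N3 drops to a single bond, and C5-C4, drawn triple in the alkyne, stands double in the product. The second reaction starts from `[CH:4]#[C:5]c1ccc(Br)cc1` and the same partner. Everything else in the drawing stays as it was. The change sits directly on C5, an atom that gains a bond in this step.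

That leaves two things open. How high is the barrier with each group? And with each group on C5, how far has each new bond come at the transition state?

Here the level is ωB97M-V/def2-TZVP//B3LYP-D3(BJ)/def2-SVP in the gas phase, energies are told in electronic energy and a barrier is measured from the separated molecules, save where something else is named. For the barrier, the calculation finds that going from the pentafluorophenyl member to the 4-bromophenyl member raises the barrier in electronic energy above the separated molecules at ωB97M-V/def2-TZVP//B3LYP-D3(BJ)/def2-SVP in the gas phase by 2.6 kcal/mol, from 11.9 kcal/mol to 14.5 kcal/mol.

Now look at each transition state in turn, and judge it for yourself. Bond orders are Wiberg bond orders in the IAO basis and charges are IAO charges, at B3LYP-D3(BJ)/def2-SVP. Begin with the pentafluorophenyl member, and hold C2-C5, the bond at the substituted carbon, against O6-C4. At the transition state of the pentafluorophenyl member, O6-C4 and C2-C5 are about equally far along. The 4-bromophenyl member gets the same question: at the transition state of the 4-bromophenyl member, C2-C5 and O6-C4 are about equally far along. Placing the two members side by side, the two members are about the same in the share of its change in bond order that C2-C5 has made, the share of its change in bond order that O6-C4 has made, the charge on C2, the charge on O6 and the charge on C5, all at the transition state. Where on the path do these saddle points stand? The transition state is early in both members.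

One reacting atom remains to inspect: C4, the alkyne carbon that meets O6. The charge on C4 at the transition state of the 4-bromophenyl member, -0.14 e, is more negative than that at the transition state of the pentafluorophenyl member, -0.10 e.

Then the end of the step, the product with its finished ring. The reaction energy in electronic energy between the separate, relaxed molecules of the two sides at ωB97M-V/def2-TZVP//B3LYP-D3(BJ)/def2-SVP in the gas phase for the 4-bromophenyl member, -50.7 kcal/mol, is higher than that for the pentafluorophenyl member, -53.4 kcal/mol.

And the barriers once more, at the level used for the geometries: the barrier in electronic energy above the separated molecules at B3LYP-D3(BJ)/def2-SVP in the gas phase for the 4-bromophenyl member, 10.1 kcal/mol, is higher than that for the pentafluorophenyl member, 7.4 kcal/mol.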